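`Clc1cccc(/[CH:9]=[CH:6]/[CH2:2][O:4][C:3](C(Cl)(Cl)Cl)=[NH:5])c1`

The ring of atoms in which the bonds change runs N5, C3, O4, C2, C6, C9 and back to N5, six atoms in all, in this reaction: `Clc1cccc(/[CH:9]=[CH:6]/[CH2:2][O:4][C:3](C(Cl)(Cl)Cl)=[NH:5])c1>>Clc1cccc([C@H:9]([NH:5][C:3](C(Cl)(Cl)Cl)=[O:4])[CH:6]=[CH2:2])c1`. The reactant is an imidate, and in it these atoms form an open chain. C3 carries a trichloromethyl group, a double bond to N5 and a single bond to O4. N5 bears one hydrogen. O4 is joined to C2, a methylene carbon, and C2 is joined to C6. C6 and C9 share a carbon-carbon double bond, with C2 and the aryl ring trans across it. Each of these two alkene carbons bears one hydrogen. The aryl group on C9 is a phenyl ring with a chlorine meta to the link. In the reaction, the new bond N5-C9 forms and O4-C2 breaks. C3-O4 rises to a double bond and N5-C3 drops to a single bond. At the other end of the ring, C2-C6 rises to a double bond and C6-C9 drops to a single bond. The product is an amide whose nitrogen sits on C9. C9 is now a stereocentre bearing N5, the aryl ring, a hydrogen and a vinyl group, and C2 is a terminal methylene.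

A card (the numbers of one class's reactions, counted together) of this reaction's class rests on 39 reactions that we have computed ourselves; each is, as drawn, a [3,3]-sigmatropic rearrangement of an allylic imidate to an amide (the Overman type); they all start from an allyl trifluoroacetimidate with an (E) aryl or hetaryl group, or a (Z) aryl or hetaryl group on the far end carbon of the allyl part, or an allyl trichloroacetimidate with an (E) aryl or hetaryl group on the far end carbon of the allyl part; the card takes, of each reaction, the path that passes through a chair-shaped saddle point. Electronic energies throughout, at ωB97M-V/def2-TZVP//B3LYP-D3(BJ)/def2-SVP in the gas phase; barriers are measured from the minimum at the reactant end of the path. The barriers on the card centre on a median of 32.5 kcal/mol and, for eight of ten, stay between 28.1 kcal/mol and 35.8 kcal/mol. For a member left out, the estimate by the others' median lies 3.2 kcal/mol from its calculated barrier on the mean; it comes within two kcal/mol for 10% of the members. For this reaction, left out of the count, the card says 32.3 kcal/mol. For this reaction the calculation gives a barrier of 35.1 kcal/mol. Held against the range that eight in ten of the card's barriers fill, this barrier lies inside it. The estimate is 2.8 kcal/mol too low; this miss is about as large as the card's mean error, 3.2 kcal/mol. At the saddle point, the card has N5-C9 between 2.23 Å and 2.30 Å in eight of ten reactions and estimates 2.26 Å; calculated: 2.25 Å; the card has O4-C2 between 2.05 Å and 2.11 Å in eight of ten reactions and estimates 2.07 Å; calculated: 2.05 Å.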